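The ring in which the bonds change has five atoms, and the step as drawn shows them: `CC(C)/[CH:5]=[S+:4]/[O-:7].Fc1cccc([C:6]#[CH:9])c1>>CC(C)[C@@H:5]1[S:4][O:7][CH:9]=[C:6]1c1cccc(F)c1`. The step drawn here, read from left to right, is a 1,3-dipolar cycloaddition of a sulfine (a thiocarbonyl oxide) to an alkyne.

C5, S4 and O7 come from the first molecule, and C5 bears the isopropyl group. C6 and C9 come from the second molecule: C6 bears the fluorophenyl ring, and C9 is the terminal alkyne carbon. C5-C6 forms and O7-C9 forms, and these two new bonds close the ring.

How high is the saddle point of this step? Energies are given in electronic energy at ωB97M-V/def2-TZVP//B3LYP-D3(BJ)/def2-SVP in the gas phase, unless something else is named, and a barrier is counted from the separated molecules. Counted in this way, the calculation arrives at a 20.7 kcal/mol barrier in electronic energy above the separated molecules at ωB97M-V/def2-TZVP//B3LYP-D3(BJ)/def2-SVP in the gas phase.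

What becomes of that number when the kind of energy changes? With zero-point energy, the step has a 21.6 kcal/mol barrier in electronic energy with zero-point energy above the separated molecules at ωB97M-V/def2-TZVP//B3LYP-D3(BJ)/def2-SVP in the gas phase. Enthalpy brings a 21.3 kcal/mol barrier in enthalpy above the separated molecules at ωB97M-V/def2-TZVP//B3LYP-D3(BJ)/def2-SVP in the gas phase. The harmonic treatment of free energy brings a 34.4 kcal/mol barrier in free energy (harmonic, 1 atm) above the separated molecules at ωB97M-V/def2-TZVP//B3LYP-D3(BJ)/def2-SVP in the gas phase.

The treatment of low modes after Grimme gives each vibration an entropy between that of a harmonic oscillator and that of a free rotor, closer to the rotor the softer the vibration, while zero-point energy and enthalpy stay harmonic. This treatment brings a 35.8 kcal/mol barrier in free energy (low modes after Grimme, 1 atm) above the separated molecules at ωB97M-V/def2-TZVP//B3LYP-D3(BJ)/def2-SVP in the gas phase.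

The standard state is the last thing to vary. The harmonic treatment now brings a 32.5 kcal/mol barrier in free energy (harmonic, 1 M) above the separated molecules at ωB97M-V/def2-TZVP//B3LYP-D3(BJ)/def2-SVP in the gas phase. The treatment of low modes now brings a 33.9 kcal/mol barrier in free energy (low modes after Grimme, 1 M) above the separated molecules at ωB97M-V/def2-TZVP//B3LYP-D3(BJ)/def2-SVP in the gas phase.

From where is the barrier counted? The separated molecules have served as the zero so far. The two partners also form a complex, and from that minimum the calculation has a 26.3 kcal/mol barrier in electronic energy above the complex of the two partners at ωB97M-V/def2-TZVP//B3LYP-D3(BJ)/def2-SVP in the gas phase. The same complex as zero, in free energy with the low modes treated, goes with a 27.8 kcal/mol barrier in free energy (low modes after Grimme, 1 atm) above the complex of the two partners at ωB97M-V/def2-TZVP//B3LYP-D3(BJ)/def2-SVP in the gas phase.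

Where does the step lead? The path ends at the ring `CC(C)[C@@H]1SOC=C1c1cccc(F)c1`. The step has a reaction energy in electronic energy between the minima at the two ends of the path at ωB97M-V/def2-TZVP//B3LYP-D3(BJ)/def2-SVP in the gas phase that comes to -47.4 kcal/mol. The path also has a reaction energy in electronic energy between the minima at the two ends of the path at B3LYP-D3(BJ)/def2-SVP in the gas phase that comes to -58.2 kcal/mol.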